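When somebody quotes the barrier of this step, which number do they actually mean?

Start with the drawing: `Br[C:6]#[N+:7][O-:3].CC(=O)OC[C:9]1=[CH:2]CCC1>>CC(=O)OC[C@:9]12CCC[C@H:2]1[O:3][N:7]=[C:6]2Br`. On the left, bromine sits on C6. C6 is triple-bonded to N7, which carries a formal plus charge, and N7 is bonded to O3, which carries a formal minus charge. The other molecule has its double bond in a five-membered carbon ring. C9, one end of that double bond, carries a methylene group bearing an acetate ester, and C2, the other end, carries one hydrogen. On the right, C6-C9 and O3-C2 are new bonds, C9-C2 drops to a single bond, C6-N7 drops to a double bond, and C6 still holds its bromine.

The step drawn here, read from left to right, is a 1,3-dipolar cycloaddition of a nitrile oxide to an alkene.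

At the transition state the reacting atoms C6, N7, O3, C2 and C9 form a ring of five atoms. One saddle point lies between the two sides of the drawing, yet it can be quoted as several numbers, all correct. Two questions open up. From where is the climb counted? And what becomes of the number when the same geometries are taken to other levels?

We need a common footing for any number at all: energies are given in electronic energy at ωB97M-V/def2-TZVP//B3LYP-D3(BJ)/def2-SVP in the gas phase and a barrier is counted from the separated molecules, unless something else is named. For this step the calculation gives a barrier that comes to 9.0 kcal/mol in electronic energy above the separated molecules at ωB97M-V/def2-TZVP//B3LYP-D3(BJ)/def2-SVP in the gas phase.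

Now take the starting point. Two partners can be counted as separated molecules, or from the complex that they form, which is a minimum of its own at the reactant end of the path. The same saddle point carries a barrier that comes to 16.6 kcal/mol in electronic energy above the complex of the two partners at ωB97M-V/def2-TZVP//B3LYP-D3(BJ)/def2-SVP in the gas phase. How far apart do the two zeros lie? Counted from the complex of the two partners the barrier in electronic energy at B3LYP-D3(BJ)/def2-SVP in the gas phase is 10.1 kcal/mol higher than counted from the separated molecules. Keep basis-set superposition in mind: with a double-zeta basis, partners that sit close use each other's basis functions, so the complex and the saddle point both come out a few kcal/mol too low relative to the separated molecules.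

Both zeros are legitimate, and a quoted barrier needs its zero named beside it. Next, leave the structures untouched, return to the separated molecules, and change only the energy method. With the saddle point and the minima on both sides kept as optimised at B3LYP-D3(BJ)/def2-SVP, the barrier in electronic energy above the separated molecules in the gas phase comes to 2.8 kcal/mol at B3LYP-D3(BJ)/def2-SVP, 7.4 kcal/mol at M06-2X/6-31G(d), 12.4 kcal/mol at M06-2X/def2-TZVP and 9.0 kcal/mol at ωB97M-V/def2-TZVP.

Each of these can also be read as a shift against the level that produced the geometries. Set against B3LYP-D3(BJ)/def2-SVP, M06-2X/6-31G(d)//B3LYP-D3(BJ)/def2-SVP raises the barrier, counted from the separated molecules, by 4.6 kcal/mol; both barriers are in electronic energy in the gas phase. In the same way, set against B3LYP-D3(BJ)/def2-SVP, M06-2X/def2-TZVP//B3LYP-D3(BJ)/def2-SVP raises the barrier, counted from the separated molecules, by 9.6 kcal/mol; both barriers are in electronic energy in the gas phase.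

Last, look at where the step leads. The step ends with a -54.5 kcal/mol reaction energy in electronic energy between the minima at the two ends of the path at ωB97M-V/def2-TZVP//B3LYP-D3(BJ)/def2-SVP in the gas phase. The geometry's own level shows a -45.2 kcal/mol reaction energy in electronic energy between the minima at the two ends of the path at B3LYP-D3(BJ)/def2-SVP in the gas phase.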